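`CS[C:8](=[S:5])[O:1][C@@H:4](C(N)=O)[CH3:6]`

Start with the drawing. C4 carries O1, a primary amide group and the methyl carbon C6, and H6 is one of the hydrogens on that methyl carbon. O1 is bonded to C8, which also has a double bond to S5 and a methylthio group. The step as drawn is `CS[C:8](=[S:5])[O:1][C@@H:4](C(N)=O)[CH3:6]>>CS[C:8]([SH:5])=[O:1].NC(=O)[CH:4]=[CH2:6]`.

As drawn, from left to right, this step is a Chugaev elimination.

Laying the two sides next to each other, H6-S5 forms, H6-C6 breaks and C4-O1 breaks. C6-C4 rises to a double bond, O1-C8 rises to a double bond, and C8-S5 drops to a single bond. At the transition state the reacting atoms form a ring of six atoms.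

So how high is the barrier? One saddle point can be quoted as several numbers, all correct. Which kind of energy stands behind a quoted number, and where does the count begin? A convention comes before any figure: the level is ωB97M-V/def2-TZVP//B3LYP-D3(BJ)/def2-SVP in the gas phase and the energies are given in electronic energy, unless something else is named; a barrier is counted from the reactant at its lowest located minimum.

On that convention the saddle point sits behind a barrier in electronic energy above the reactant at its lowest located minimum at ωB97M-V/def2-TZVP//B3LYP-D3(BJ)/def2-SVP in the gas phase that comes to 44.4 kcal/mol. That is the bare electronic number, and the other kinds of energy can now be taken one at a time.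

Zero-point energy is the vibrational energy that a molecule keeps even in its lowest state. With it in the count, the step faces a barrier in electronic energy with zero-point energy above the reactant at its lowest located minimum at ωB97M-V/def2-TZVP//B3LYP-D3(BJ)/def2-SVP in the gas phase that comes to 40.4 kcal/mol.

Next comes enthalpy, with a barrier in enthalpy above the reactant at its lowest located minimum at ωB97M-V/def2-TZVP//B3LYP-D3(BJ)/def2-SVP in the gas phase that comes to 40.3 kcal/mol.

Free energy in the harmonic treatment gives a barrier in free energy (harmonic, 1 atm) above the reactant at its lowest located minimum at ωB97M-V/def2-TZVP//B3LYP-D3(BJ)/def2-SVP in the gas phase that comes to 40.1 kcal/mol.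

Treating the low modes after Grimme gives a barrier in free energy (low modes after Grimme, 1 atm) above the reactant at its lowest located minimum at ωB97M-V/def2-TZVP//B3LYP-D3(BJ)/def2-SVP in the gas phase that comes to 40.5 kcal/mol.

Seen as a shift, going from electronic energy to free energy (low modes after Grimme, 1 atm) at B3LYP-D3(BJ)/def2-SVP in the gas phase lowers the barrier, counted from the reactant at its lowest located minimum, by 3.9 kcal/mol.

The standard state is the last setting to change. The harmonic treatment then gives a barrier in free energy (harmonic, 1 M) above the reactant at its lowest located minimum at ωB97M-V/def2-TZVP//B3LYP-D3(BJ)/def2-SVP in the gas phase that comes to 40.1 kcal/mol.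

The low-mode treatment gives a barrier in free energy (low modes after Grimme, 1 M) above the reactant at its lowest located minimum at ωB97M-V/def2-TZVP//B3LYP-D3(BJ)/def2-SVP in the gas phase that comes to 40.5 kcal/mol.

From where is all this counted? So far every barrier has started from the reactant at its lowest located minimum. The minimum at the reactant end of the path is a starting point of its own, and back in electronic energy the calculation has a barrier in electronic energy above the minimum at the reactant end of the path at ωB97M-V/def2-TZVP//B3LYP-D3(BJ)/def2-SVP in the gas phase that comes to 42.6 kcal/mol.

Where does the step lead?

The step ends with a reaction energy of 7.2 kcal/mol in electronic energy between the minima at the two ends of the path at ωB97M-V/def2-TZVP//B3LYP-D3(BJ)/def2-SVP in the gas phase.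

The path also shows a reaction energy of 5.8 kcal/mol in electronic energy between the minima at the two ends of the path at B3LYP-D3(BJ)/def2-SVP in the gas phase.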